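`CC(C)[C:5]([CH2:8][CH2:2][CH:9]=[CH2:7])=[CH2:3]`

An isopropyl group sits on C5, and it is the one branch on any of the six reacting carbons; the step as drawn is `CC(C)[C:5]([CH2:8][CH2:2][CH:9]=[CH2:7])=[CH2:3]>>CC(C)[C:5](=[CH2:8])[CH2:3][CH2:7][CH:9]=[CH2:2]`.

Walk along the carbon chain of the starting material. It begins at C3, a bare methylene end, which is double-bonded to C5. C5 carries the isopropyl group and is also bonded to C8. C8 and C2 are the two methylene carbons in the middle, joined to each other by a single bond. C2 is bonded to C9, an alkene carbon with one hydrogen, and C9 is double-bonded to C7, another bare methylene end. So the substrate holds two alkenes, separated in the chain by two methylene carbons.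

That is the layout of a Cope rearrangement. The two methylene ends, C3 and C7, join, and the single bond in the middle of the chain goes. Each alkene gives up its double bond and a new one appears one carbon along, so C5 is double-bonded to C8 and C9 is double-bonded to C2. Redraw the product and the isopropyl group is still on C5, which is still an alkene carbon. C3 and C7 are now the two methylene carbons in the middle, and C2 is the bare methylene end. As plain structures both sides are one and the same compound, `C=CCCC(=C)C(C)C`, and only the labels tell them apart. The whole system is carbon and hydrogen, and every atom is formally neutral.

At the saddle point the reacting atoms form a ring of six atoms, in a chair.

Each number in a solvent rests on single points at the gas-phase geometries, in electronic energy at B3LYP-D3(BJ)/def2-SVP, and is set against the gas phase; the barrier is counted from the minimum at the reactant end of the path; up to 0.5 kcal/mol counts as about the same.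

The calculation finds a barrier of 33.2 kcal/mol in the gas phase.

In the conductor-like model acetonitrile raises the barrier by 0.4 kcal/mol and toluene raises it by 0.2 kcal/mol: both count as about the same as in the gas phase.

In SMD acetonitrile raises the barrier by 0.3 kcal/mol and toluene raises it by 0.1 kcal/mol: both count as about the same as in the gas phase.

The conductor-like model and SMD lie within 0.5 kcal/mol of each other in the barrier, for each solvent.

Charges are IAO charges.

The labelled atoms are the six chain carbons C3, C5, C8, C2, C9 and C7: C7-C3 forms, C2-C8 breaks, C9-C2 rises to a double bond, C8-C5 rises to a double bond, C7-C9 drops to a single bond and C5-C3 drops to a single bond.

The labelled atoms bear about as much charge, whatever its sign, at the transition state as at the reactant end of the path.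

Of every 100 steps computed alike whose labelled atoms bear about as much charge, signs aside, at the transition state, acetonitrile in the conductor-like model lowers the barrier in 51, leaves it about the same in 33 and raises it in 16: this step is one of the 33 with about the same barrier; in SMD acetonitrile leaves this step's barrier about the same.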